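Bonds to make and break in `C[C:8]([CH3:10])=[CH:1][N-:4][N+:9]#[C:5]c1cc(F)cc(F)c1>>C[C:8](=[CH2:10])/[CH:1]=[N:4]\[N:9]=[CH:5]\c1cc(F)cc(F)c1`: H10-C5 forms, H10-C10 breaks. H10 starts on C10, in one of the two methyl groups on C8, and ends on C5, the carbon that carries the difluorophenyl ring. Between those two carbons runs the chain C10, C8, C1, N4, N9, C5, and the drawing rewrites it from end to end. C10-C8 rises to a double bond, C8-C1 drops to a single bond, and C1-N4 rises to a double bond. N9-C5 is drawn triple on the left and double on the right. The left side has a formal minus on N4 and a formal plus on N9; the right side has no formal charges at all.

The step drawn here, read from left to right, is a [1,6] shift of hydrogen from a methyl group, cis to the dipole on the far carbon of the vinyl group, to the nitrile carbon of an N-vinyl nitrile imine, giving an azine. This shift is one of two rival steps of this nitrile imine, and this calculation does not show it to beat the other, ring closure to a 4H-pyrazole.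

Note for later: the saddle point and the minima on both sides were optimised at B3LYP-D3(BJ)/def2-SVP, in the gas phase, and every other level here is a single point on those geometries. Open questions: what does it cost to take H10 from C10 to C5 at the geometry's own level? What does each single point give for this same saddle point? And how far does each number sit from the geometry's own?

Unless something else is named, barriers are counted from the reactant at its lowest located minimum and given in electronic energy, in the gas phase, at B3LYP-D3(BJ)/def2-SVP. The way from C10 to C5 for H10 runs over a barrier that comes to 25.2 kcal/mol in electronic energy above the reactant at its lowest located minimum at B3LYP-D3(BJ)/def2-SVP in the gas phase. With the basis set swapped, the same geometries carry a barrier that comes to 23.8 kcal/mol in electronic energy above the reactant at its lowest located minimum at B3LYP-D3(BJ)/6-31G(d)//B3LYP-D3(BJ)/def2-SVP in the gas phase. A second functional on the original basis set carries a barrier that comes to 25.1 kcal/mol in electronic energy above the reactant at its lowest located minimum at ωB97X-D/def2-SVP//B3LYP-D3(BJ)/def2-SVP in the gas phase. The remaining single point changes functional and basis set at once and carries a barrier that comes to 24.7 kcal/mol in electronic energy above the reactant at its lowest located minimum at PBE0-D3(BJ)/def2-TZVP//B3LYP-D3(BJ)/def2-SVP in the gas phase.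

Now the product side, same sequence of levels. For the nitrile imine `CC(C)=C[N-][N+]#Cc1cc(F)cc(F)c1` and the azine `C=C(C)/C=N\N=C\c1cc(F)cc(F)c1`, the calculation has a reaction energy that comes to -20.5 kcal/mol in electronic energy between the reactant and the product, each at its lowest located minimum at B3LYP-D3(BJ)/def2-SVP in the gas phase. Swapping the basis set brings a reaction energy that comes to -23.0 kcal/mol in electronic energy between the reactant and the product, each at its lowest located minimum at B3LYP-D3(BJ)/6-31G(d)//B3LYP-D3(BJ)/def2-SVP in the gas phase. Next comes a reaction energy that comes to -23.6 kcal/mol in electronic energy between the reactant and the product, each at its lowest located minimum at ωB97X-D/def2-SVP//B3LYP-D3(BJ)/def2-SVP in the gas phase. The remaining entry is a reaction energy that comes to -20.3 kcal/mol in electronic energy between the reactant and the product, each at its lowest located minimum at PBE0-D3(BJ)/def2-TZVP//B3LYP-D3(BJ)/def2-SVP in the gas phase.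

Back to the barrier, each single point set against the geometry's own level. Start with the basis set swap: going from B3LYP-D3(BJ)/def2-SVP to B3LYP-D3(BJ)/6-31G(d)//B3LYP-D3(BJ)/def2-SVP, in electronic energy in the gas phase, lowers the barrier, counted from the reactant at its lowest located minimum, by 1.4 kcal/mol. For the second functional, going from B3LYP-D3(BJ)/def2-SVP to ωB97X-D/def2-SVP//B3LYP-D3(BJ)/def2-SVP, in electronic energy in the gas phase, moves the barrier, counted from the reactant at its lowest located minimum, by 0.1 kcal/mol: the two values count as about the same. And for the single point that changes both, going from B3LYP-D3(BJ)/def2-SVP to PBE0-D3(BJ)/def2-TZVP//B3LYP-D3(BJ)/def2-SVP, in electronic energy in the gas phase, moves the barrier, counted from the reactant at its lowest located minimum, by 0.5 kcal/mol: the two values count as about the same.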